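Which bonds change in the step `C[SiH:6](C)[O:7]/[CH:1]=[CH:4]\[CH:9]=[N:5]\C1CC1>>C[SiH:6](C)[N:5](C1CC1)/[CH:9]=[CH:4]\[CH:1]=[O:7]`, and what barrier does it have? Si6 carries two methyl groups and one hydrogen, and its fourth bond goes to O7. O7 is bonded to C1, which is joined by a double bond to C4. C4 is joined by a single bond to C9, and C9 by a double bond to N5, the imine nitrogen, which carries a cyclopropyl group. C1, C4 and C9 each bear one hydrogen. As drawn, from left to right, this step is a 1,5-shift of a silyl group from oxygen to nitrogen. The N5-Si6 bond forms and the O7-Si6 bond breaks. In the same step, C1-O7 rises to a double bond, C4-C1 drops to a single bond, C9-C4 rises to a double bond and N5-C9 drops to a single bond. In the product `C[SiH:6](C)[N:5](/[CH:9]=[CH:4]\[CH:1]=[O:7])C1CC1`, O7 is the carbonyl oxygen of an aldehyde at C1, and N5 bears Si6, C9 and the cyclopropyl group. Geometries from B3LYP-D3(BJ)/def2-SVP; on them electronic energies in the gas phase, barriers from the reactant at its lowest located minimum. At B3LYP-D3(BJ)/def2-SVP this step's barrier is 6.0 kcal/mol, at B3LYP-D3(BJ)/def2-TZVP 9.5 kcal/mol: a move by +3.5 kcal/mol. The 64 steps of its class computed alike show +1.1 kcal/mol in the median for that change, eight of ten between +0.7 kcal/mol and +3.0 kcal/mol: this step lies over the upper end of that span. The class's median move, +1.1 kcal/mol, is smaller than the allowance, so it is the allowance that counts; for a next step of this class computed alike, add the class's median to its barrier at B3LYP-D3(BJ)/def2-SVP and allow 1.9 kcal/mol either way for the barrier at B3LYP-D3(BJ)/def2-TZVP: of the steps counted, eight of ten or more bear that out. With nothing added this step's barriers at B3LYP-D3(BJ)/def2-SVP and at B3LYP-D3(BJ)/def2-TZVP lie 3.5 kcal/mol apart; with the median added the sum reads 7.1 kcal/mol and misses by 2.4 kcal/mol: outside the allowance. This step belongs to the 64 steps counted.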